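We start with the ring of atoms in which the bonds change, and for that we need the step on the board: `COC(=O)[C:9]#[N+:7][O-:3].COC(=O)[C:4](C1CC1)=[O:8]>>COC(=O)[C:9]1=[N:7][O:3][C@@:4](C(=O)OC)(C2CC2)[O:8]1`. At the transition state the reacting atoms form a ring of five atoms: C9, N7, O3, C4 and O8. C9 carries one ester group; C4 carries the other ester group and the cyclopropyl group. Two bonds form, C9-O8 and O3-C4. O8-C4 drops to a single bond. C9-N7 is drawn triple on the left and double on the right. As drawn, from left to right, this step is a 1,3-dipolar cycloaddition of a nitrile oxide to a carbonyl group.

Now let us ask two things. How high does the saddle point stand above the two separate molecules? And what becomes of that number as we pass from one kind of energy to the next?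

Top of the board: the setting, unless another is named: electronic energy, ωB97M-V/def2-TZVP//B3LYP-D3(BJ)/def2-SVP, the gas phase, with a barrier measured from the separated molecules. For the bare electronic energy, the calculation gives a barrier that comes to 12.4 kcal/mol in electronic energy above the separated molecules at ωB97M-V/def2-TZVP//B3LYP-D3(BJ)/def2-SVP in the gas phase.

Now we go along the kinds of energy, one at a time. With the zero-point term we write a barrier that comes to 12.6 kcal/mol in electronic energy with zero-point energy above the separated molecules at ωB97M-V/def2-TZVP//B3LYP-D3(BJ)/def2-SVP in the gas phase. Going from electronic energy to electronic energy with zero-point energy at B3LYP-D3(BJ)/def2-SVP in the gas phase moves the barrier, counted from the separated molecules, by 0.2 kcal/mol: the two values count as about the same. Enthalpy is next, and here we have a barrier that comes to 12.3 kcal/mol in enthalpy above the separated molecules at ωB97M-V/def2-TZVP//B3LYP-D3(BJ)/def2-SVP in the gas phase. Going from electronic energy to enthalpy at B3LYP-D3(BJ)/def2-SVP in the gas phase moves the barrier, counted from the separated molecules, by 0.1 kcal/mol: the two values count as about the same.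

The free energy of activation is the free-energy difference between the transition state and the reactants in their standard state, the quantity that enters the rate constant in transition state theory.

For the harmonic treatment, our saddle point carries a barrier that comes to 25.7 kcal/mol in free energy (harmonic, 1 atm) above the separated molecules at ωB97M-V/def2-TZVP//B3LYP-D3(BJ)/def2-SVP in the gas phase. Seen as a shift, going from electronic energy to free energy (harmonic, 1 atm) at B3LYP-D3(BJ)/def2-SVP in the gas phase raises the barrier, counted from the separated molecules, by 13.3 kcal/mol. Then we turn to the low modes. Treated after Grimme, they give a barrier that comes to 26.6 kcal/mol in free energy (low modes after Grimme, 1 atm) above the separated molecules at ωB97M-V/def2-TZVP//B3LYP-D3(BJ)/def2-SVP in the gas phase. Going from electronic energy to free energy (low modes after Grimme, 1 atm) at B3LYP-D3(BJ)/def2-SVP in the gas phase raises the barrier, counted from the separated molecules, by 14.2 kcal/mol.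

The standard state is the last choice on the board. Back in the harmonic treatment, we now write a barrier that comes to 23.8 kcal/mol in free energy (harmonic, 1 M) above the separated molecules at ωB97M-V/def2-TZVP//B3LYP-D3(BJ)/def2-SVP in the gas phase. Going from electronic energy to free energy (harmonic, 1 M) at B3LYP-D3(BJ)/def2-SVP in the gas phase raises the barrier, counted from the separated molecules, by 11.4 kcal/mol. With the Grimme treatment of the low modes, we write a barrier that comes to 24.7 kcal/mol in free energy (low modes after Grimme, 1 M) above the separated molecules at ωB97M-V/def2-TZVP//B3LYP-D3(BJ)/def2-SVP in the gas phase. Going from electronic energy to free energy (low modes after Grimme, 1 M) at B3LYP-D3(BJ)/def2-SVP in the gas phase raises the barrier, counted from the separated molecules, by 12.3 kcal/mol.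

Where does the step lead? We write a reaction energy of -28.6 kcal/mol in electronic energy between the minima at the two ends of the path at ωB97M-V/def2-TZVP//B3LYP-D3(BJ)/def2-SVP in the gas phase. We also note a reaction energy of -17.4 kcal/mol in electronic energy between the minima at the two ends of the path at B3LYP-D3(BJ)/def2-SVP in the gas phase.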